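Read from the drawing of `FC(F)[C:8]1=[CH:4]CCC1.C[C:3](=[O:10])[O:2][OH:7]>>FC(F)[C@@:8]12CCC[C@@H:4]1[O:7]2.C[C:3]([OH:10])=[O:2]`, C8 of the ring alkene bears a difluoromethyl group and its partner C4 bears one hydrogen, while in the other molecule O7 bears H7 and is bonded to O2, which is bonded in turn to the carbonyl carbon C3. The step drawn here, read from left to right, is an epoxidation of an alkene by a peracid (the Prilezhaev reaction). The left side holds two molecules: `FC(F)[C:8]1=[CH:4]CCC1`, a cyclopentene with the difluoromethyl group on one alkene carbon, and `C[C:3](=[O:10])[O:2][OH:7]`, peracetic acid. The right side holds `FC(F)[C@@:8]12CCC[C@@H:4]1[O:7]2`, the epoxide of that alkene, and `C[C:3](=[O:2])[OH:10]`, acetic acid. O7 passes from O2 to the alkene carbons: C8-O7 and C4-O7 are new bonds, and O7-O2 breaks. C8-C4 drops to a single bond. H7 passes from O7 to O10, in that O7-H7 breaks and H7-O10 forms. At the acid carbon, C3-O10 drops to a single bond and O2-C3 rises to a double bond. O10, the carbonyl oxygen of the peracid, ends as the hydroxyl oxygen of the acid, and O2 ends as its carbonyl oxygen. The epoxide is drawn with its configuration specified at C8 and at C4. By reaction energy is meant the difference between the separate, relaxed molecules of the two sides; both levels are run on one set of geometries, from B3LYP-D3(BJ)/def2-SVP; the comparison is of electronic energies in the gas phase. This step's reaction energy is -56.4 kcal/mol at M06-2X/def2-TZVP and -53.4 kcal/mol at ωB97M-V/def2-TZVP: the reaction energy shifts by +3.0 kcal/mol. In this class, with 503 steps counted, shifts run from +2.5 kcal/mol to +3.8 kcal/mol in eight cases of ten, with a median of +3.1 kcal/mol; among those counted, this step lies inside that span. On a further step of the class, add 3.1 kcal/mol to the value at M06-2X/def2-TZVP, and the result estimates its reaction energy at ωB97M-V/def2-TZVP, with a margin of 0.7 kcal/mol, as far as that span reaches from the median; it is the shift's spread that the margin measures: how near either level comes to the true value is another matter. This step by the rule: -56.4 kcal/mol plus 3.1 kcal/mol comes to -53.3 kcal/mol, against -53.4 kcal/mol at ωB97M-V/def2-TZVP; 0.1 kcal/mol apart, inside the margin.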